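To the forecaster, the oxygen-bridged six-membered core was the place to start. The step is drawn as `C[Si](C)(C)C[C:9]1=[C:4](C#N)[C@@H:3]2O[C@H:8]1[CH:5]=[CH:6]2>>C[Si](C)(C)C[C:9]#[C:4]C#N.o1[cH:3][cH:6][cH:5][cH:8]1`. The step drawn here, read from left to right, is a retro-Diels-Alder loss of an alkyne from a 7-oxanorbornadiene to a furan.

In the reactant, an oxygen atom bridges C3 and C8. C3 is also bonded to C4 and C6, and C8 to C9 and C5. C4 carries the cyano group and C9 carries the trimethylsilylmethyl group. The bonds drawn as breaking are C3-C4 and C8-C9. C3, C6, C5 and C8 stay joined through the oxygen and end as the furan ring, while C4 and C9 leave in the alkyne with their two substituents.

From these structures one would expect the two substituents to treat the two breaking bonds differently. The forecaster reasoned that the cyano group on C4 would let that end detach while the furan fragment kept its electrons, but it had the polarity backwards: cyano is an acceptor and draws the bonding electrons towards C4. The forecaster thought that the silicon near C9 could tolerate a residual partial charge at that carbon, so C8-C9 should stretch less than C3-C4. The forecaster pictured both breaking bonds as stretched but unbroken at a transition state roughly midway along the path. It reasoned that the emerging furan ring would need to be substantially developed to pay for the cleavage. The forecaster judged that an adduct of this kind would fragment under moderate heating. It reasoned too that the stabilisation of the furan would be only partly developed at the transition state. The forecaster inferred its barrier from these two points.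

The calculation locates a saddle point with a single imaginary frequency of 488i cm-1, and the path runs in one stage. The bonds to examine along this path are the two that break. The optimised reactant has C3-C4 at 1.56 Å at the reactant end of the path, and the saddle point has C3-C4 at 2.27 Å at the transition state. The forecast of 2.32 Å for C3-C4 is 0.05 Å longer than the calculated value and counts as a hit. The other breaking bond shows C8-C9 at 1.56 Å at the reactant end of the path and then C8-C9 at 2.03 Å at the transition state. The forecast of 2.20 Å for C8-C9 is 0.17 Å longer than the calculated value.

How much bonding is left across these two contacts? The charges are IAO charges and the bond orders are of Wiberg's kind, in the IAO basis, at B3LYP-D3(BJ)/def2-SVP. The saddle point has C3-C4 with a bond order of 0.31 at the transition state and C8-C9 with a bond order of 0.45. In the ring that becomes the furan, the same structure carries C3-C6 with a bond order of 1.33, C5-C8 with a bond order of 1.27 and C6-C5 with a bond order of 1.55. The future triple bond of the alkyne appears as C9-C4 with a bond order of 2.16. C3-C4 has made 67% of its change in bond order, and C8-C9 has made 53% of its change in bond order. The motion across the saddle point divides in its own way: C3-C4 makes up 36% of the stretching of the two breaking bonds in the imaginary mode, and C8-C9 makes up 64% of the stretching of the two breaking bonds in the imaginary mode. The two breaking bonds show a synchronicity of 0.88 at the transition state. The two breaking bonds have made 60% of their change in bond order on average at the transition state. On the place of the saddle point along the path, the blind forecast that the transition state would be central holds: this is a central transition state.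

The energy of the step comes next. The level is M06-2X/def2-TZVP//B3LYP-D3(BJ)/def2-SVP in the gas phase and the energies are given in free energy (low modes after Grimme, 1 atm), unless something else is named; a barrier is counted from the minimum at the reactant end of the path. For the whole step, the calculation gives a reaction energy in free energy (low modes after Grimme, 1 atm) between the minima at the two ends of the path at M06-2X/def2-TZVP//B3LYP-D3(BJ)/def2-SVP in the gas phase that comes to 2.6 kcal/mol. The climb to the saddle point appears in the calculation as a barrier in free energy (low modes after Grimme, 1 atm) above the minimum at the reactant end of the path at M06-2X/def2-TZVP//B3LYP-D3(BJ)/def2-SVP in the gas phase that comes to 32.9 kcal/mol. The blind forecast of 28.0 kcal/mol for the barrier in free energy (low modes after Grimme, 1 atm) above the minimum at the reactant end of the path at M06-2X/def2-TZVP//B3LYP-D3(BJ)/def2-SVP in the gas phase lies 4.9 kcal/mol under the calculated value.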